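Student: What goes on in this step, `C[C:5](C)=[N+:8]=[N-:7].O=S(=O)(c1ccc(Cl)cc1)[C:2]#[N:3]>>C[C:5]1(C)[N:8]=[N:7][N:3]=[C:2]1S(=O)(=O)c1ccc(Cl)cc1`?

Tutor: Which of the two new bonds, C5-C2 or N7-N3, has come further by the time the system reaches its transition state? Let us read the drawing before we touch that. As drawn, from left to right, this step is a 1,3-dipolar cycloaddition of a diazo compound to a cyano group. Partner A is `C[C:5](C)=[N+:8]=[N-:7]`, which bears C5, N7 and N8, and partner B is `[N:3]#[C:2]S(=O)(=O)c1ccc(Cl)cc1`, which bears C2 and N3.

Look at the atoms that meet. C5 carries two methyl groups and is joined to N8, and N8 is joined to the terminal nitrogen, N7. C2 carries the sulfonyl group with its chlorophenyl ring, and it is triply bonded to N3. In the product, C5-C2 is a new bond and N7-N3 is a new bond, so a ring of five atoms closes: C5, N8, N7, N3 and C2. No bond is drawn as broken. C5-N8 drops to a single bond, and C2-N3 goes from a triple bond to a double bond. Two things stay open: how the electrons pair up between the partners, and how the new bonds share the work.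

Take the orbitals. Which pairing of a filled orbital with an empty one lies closer? The gap from the HOMO of partner A to the LUMO of partner B at B3LYP-D3(BJ)/def2-SVP, 2.9 eV, is smaller than the gap from the HOMO of partner B to the LUMO of partner A at B3LYP-D3(BJ)/def2-SVP, 6.9 eV.

Now the saddle point itself. The optimised structure has C5-C2 at 2.11 Å and N7-N3 at 2.50 Å at the transition state. How far has each bond come? Bond orders are Wiberg bond orders in the IAO basis, at B3LYP-D3(BJ)/def2-SVP. The forming bonds show C5-C2 with a bond order of 0.35 at the transition state and N7-N3 with a bond order of 0.17. The bonds of the old framework stand at C5-N8 with a bond order of 1.20, C2-N3 with a bond order of 2.56 and N8-N7 with a bond order of 2.42. That answers your question directly: C5-C2 is further along than N7-N3 at the transition state. Where on the path are we? Here the two forming bonds have made 27% of their change in bond order on average at the transition state, and the saddle point is early.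

Energies come next, and unless something else is named, an energy here is an electronic energy at B3LYP-D3(BJ)/def2-TZVP on geometries from B3LYP-D3(BJ)/def2-SVP in the gas phase and a barrier is counted from the complex of the two partners. What does it cost to bend each partner into this shape? The electronic distortion energy of partner A at B3LYP-D3(BJ)/def2-SVP in the gas phase, 12.4 kcal/mol, is larger than that of partner B, 10.3 kcal/mol. Against that cost stands an electronic interaction energy of -27.4 kcal/mol between the two distorted partners at the transition state at B3LYP-D3(BJ)/def2-SVP in the gas phase.

How high is the climb, then? The calculation gives a 6.6 kcal/mol barrier at B3LYP-D3(BJ)/def2-TZVP//B3LYP-D3(BJ)/def2-SVP in the gas phase, in electronic energy, above the complex of the two partners. And where does the step end? It ends with a reaction energy of -16.1 kcal/mol at B3LYP-D3(BJ)/def2-TZVP//B3LYP-D3(BJ)/def2-SVP in the gas phase, in electronic energy, between the minima at the two ends of the path. With the geometries unchanged, a better level, ωB97M-V/def2-TZVP, gives this step a reaction energy of -24.1 kcal/mol.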